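When someone quotes the barrier of this step, which number do they mean?

Start with the bonds that have to be made and broken in `C[N+:5](=[CH2:10])[CH-:4]/[C:7](C)=[C:2](/c1ccncc1)[CH3:3]>>C[N:5]([CH3:10])/[CH:4]=[C:7](/C)[C:2](c1ccncc1)=[CH2:3]`: H3-C10 forms and H3-C3 breaks. H3 leaves the methyl carbon C3 and arrives on C10, the methylene end bonded to N5. In the same step, C3-C2 rises to a double bond, C7-C4 rises to a double bond, C2-C7 drops to a single bond and N5-C10 drops to a single bond.

As drawn, from left to right, this step is a [1,6] shift of hydrogen from a methyl group, cis to the dipole on the far carbon of the vinyl group, to the methylene end of a vinyl azomethine ylide, giving an N-methyl-1-aminodiene.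

Three questions are open. How high is the barrier? What happens to the number when the kind of energy changes? From which point on the path does the count start?

Energies are given in electronic energy at ωB97M-V/def2-TZVP//B3LYP-D3(BJ)/def2-SVP in the gas phase and a barrier is counted from the reactant at its lowest located minimum, unless something else is named. This step then faces a barrier that comes to 6.2 kcal/mol in electronic energy above the reactant at its lowest located minimum at ωB97M-V/def2-TZVP//B3LYP-D3(BJ)/def2-SVP in the gas phase.

Now walk through the kinds of energy, one term at a time. Zero-point energy is the vibrational energy that a molecule retains even in its lowest state. With that term included, the step has a barrier that comes to 4.3 kcal/mol in electronic energy with zero-point energy above the reactant at its lowest located minimum at ωB97M-V/def2-TZVP//B3LYP-D3(BJ)/def2-SVP in the gas phase. Next comes a barrier that comes to 3.7 kcal/mol in enthalpy above the reactant at its lowest located minimum at ωB97M-V/def2-TZVP//B3LYP-D3(BJ)/def2-SVP in the gas phase. Then there is a barrier that comes to 4.9 kcal/mol in free energy (harmonic, 1 atm) above the reactant at its lowest located minimum at ωB97M-V/def2-TZVP//B3LYP-D3(BJ)/def2-SVP in the gas phase. A separate handling of the low modes leads to a barrier that comes to 4.8 kcal/mol in free energy (low modes after Grimme, 1 atm) above the reactant at its lowest located minimum at ωB97M-V/def2-TZVP//B3LYP-D3(BJ)/def2-SVP in the gas phase.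

The standard state is the last term to change. With harmonic modes, the step has a barrier that comes to 4.9 kcal/mol in free energy (harmonic, 1 M) above the reactant at its lowest located minimum at ωB97M-V/def2-TZVP//B3LYP-D3(BJ)/def2-SVP in the gas phase. With the low modes handled separately, the step has a barrier that comes to 4.8 kcal/mol in free energy (low modes after Grimme, 1 M) above the reactant at its lowest located minimum at ωB97M-V/def2-TZVP//B3LYP-D3(BJ)/def2-SVP in the gas phase.

Now the starting point. The barriers so far count from the reactant at its lowest located minimum. The minimum at the reactant end of the path is a starting point of its own. Counted from there, the step has a barrier that comes to 6.2 kcal/mol in electronic energy above the minimum at the reactant end of the path at ωB97M-V/def2-TZVP//B3LYP-D3(BJ)/def2-SVP in the gas phase.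

Where does the step lead? The calculation finds a reaction energy of -21.3 kcal/mol in electronic energy between the minima at the two ends of the path at B3LYP-D3(BJ)/def2-SVP in the gas phase. The path shows a reaction energy of -25.6 kcal/mol in electronic energy between the minima at the two ends of the path at ωB97M-V/def2-TZVP//B3LYP-D3(BJ)/def2-SVP in the gas phase.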